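`Cc1ccc([C:9]2=[CH:3][CH2:6][S:2](=O)(=O)[CH2:8]2)cc1`

Take the bonds C6-S2 and C8-S2 in `Cc1ccc([C:9]2=[CH:3][CH2:6][S:2](=O)(=O)[CH2:8]2)cc1>>Cc1ccc([C:9]([CH:3]=[CH2:6])=[CH2:8])cc1.O=[S:2]=O`: you have to break both of them. As drawn, from left to right, this step is a cheletropic loss of sulfur dioxide from a 3-sulfolene to a diene. What do you have on the left? You have one molecule, built on a five-membered ring of four carbons and one sulfur, with a double bond inside the ring and two oxygens on the sulfur. What sits at the reacting atoms? C9 and C3 are the two ends of the ring's double bond; C9 carries the para-tolyl group, and C3 carries one hydrogen. C6 and C8 are methylene carbons, each bonded to S2. And on the right? You have two separate molecules. One is `O=[S:2]=O`, sulfur dioxide, which is S2 with its two oxygens. The other is `[CH2:6]=[CH:3][C:9](=[CH2:8])c1ccc(C)cc1`, a diene whose open chain of four carbons runs C8, C9, C3, C6, with the para-tolyl group on C9 and with C6 and C8 as its two terminal carbons. Which bonds are new? You draw no link between atoms that were unbonded on the left. You do redraw three bonds of the carbon chain: C6-C3 rises to a double bond, C9-C8 rises to a double bond, and C3-C9 drops to a single bond. Everything here is at B3LYP-D3(BJ)/def2-SVP in the gas phase, the geometries and harmonic frequencies too; throughout this class one molecule becomes two; the two reaction energies told here are taken between the separate, relaxed molecules of the two sides, as the product side's energy less the reactant side's. For this step the calculation gives a reaction energy of 10.0 kcal/mol in electronic energy and of 6.4 kcal/mol with zero-point energy: its correction is -3.6 kcal/mol. Every vibration keeps some energy even at absolute zero, its zero-point energy; where one molecule splits, some of its vibrations turn into translation and rotation of the two parts, which takes from the product side's zero-point energy. Leaving the class aside and counting all 8,144 computed steps in which one molecule becomes two, none larger than 24 non-hydrogen atoms, the median of the corrections is -3.8 kcal/mol and four in five fall between -5.0 kcal/mol and -2.4 kcal/mol; where no class is known, take 3.8 kcal/mol off the electronic reaction energy and keep a margin of 1.4 kcal/mol. In this one class 493 steps are counted: median correction -3.5 kcal/mol, four fifths of them between -3.8 kcal/mol and -3.2 kcal/mol; this step lies inside that range. Knowing the class sharpens the estimate: take 3.5 kcal/mol off the electronic reaction energy of a further step to reach the one with zero-point energy, margin 0.3 kcal/mol (how far that range reaches from its median); such a margin covers the correction alone and says nothing of how accurate either reaction energy is. This step by the coarser rule: 6.2 kcal/mol, against 6.4 kcal/mol from the calculation, a gap of 0.2 kcal/mol, inside that rule's margin of 1.4 kcal/mol. Worked with the class's median, 10.0 kcal/mol less 3.5 kcal/mol comes to 6.5 kcal/mol, 0.1 kcal/mol from the computed 6.4 kcal/mol, inside the class's margin of 0.3 kcal/mol; here the class's rule comes nearer. With the geometries unchanged, a better level, ωB97M-V/def2-TZVP, gives this step an electronic reaction energy of +19.1 kcal/mol.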